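Let's read this one off the drawing, group by group: `CCC(=O)[C:6](/[CH:8]=[N:9]/C)=[CH:5]/[O:4][C:3](C)=O>>CCC(=O)/[C:6](=[CH:8]/[N:9](C)[C:3](C)=O)[CH:5]=[O:4]`. What sits on the atoms that react? Start with C3, the carbonyl carbon of an acetyl group: it carries a methyl group and a doubly bonded oxygen, and on the left it is joined to O4. O4 in turn is bonded to C5, a carbon that bears one hydrogen and is doubly bonded to C6. So that end of the left-hand molecule is an enol ester. And C6, what does it hold? Beside C5 it holds a propanoyl group, which is a ketone carbonyl with an ethyl group on it, and it holds C8. C8 bears one hydrogen and is doubly bonded to N9, and N9 carries a methyl group, so the other end of the molecule is an imine.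

Now the right-hand side. N9 holds three groups there: the methyl group, C8 and the acetyl group. C5 is an aldehyde carbon, with O4 as its carbonyl oxygen, and the propanoyl group is still on C6.

The step drawn here, read from left to right, is a 1,5-shift of an acyl group from oxygen to nitrogen.

Which bonds are made and broken, as drawn? N9-C3 forms and O4-C3 breaks. C3 keeps its methyl group and its oxygen throughout. Now trace the chain O4, C5, C6, C8, N9: you have a chain of five atoms, and C3 passes from one end of it to the other. What happens to the bonds along the chain? C5-O4 rises to a double bond, C6-C5 drops to a single bond, C8-C6 rises to a double bond, and N9-C8 drops to a single bond. What stands on the new double bond on the right? C6 bears the propanoyl group and the aldehyde carbon C5, while C8 bears one hydrogen and N9. The ethyl group, the two methyl groups and the ketone carbonyl appear alike on both sides.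

How far a bond has come means the share that it has made of its change in Wiberg bond order between the path's two ends; energies are electronic, at B3LYP-D3(BJ)/def2-SVP, in the gas phase, counted from the minimum at the reactant end of the path.

The step has a barrier of 4.5 kcal/mol and a reaction energy of -7.6 kcal/mol.

At the saddle point N9-C3 measures 1.90 Å (bond order 0.42) and O4-C3 measures 1.58 Å (bond order 0.65).

38%: so far, on the mean, the two forming and breaking bonds have come at the saddle point; over 35 steps of the class, computed alike, the median is 37%, and the middle eight tenths run from 31% to 41%: this step lies inside that span.

Cut in two at their median reaction energy, -6.4 kcal/mol, these steps part so: the more downhill half has its saddle points at a median of 35%, the other half at 37%: in this class the bonds have come less far at the saddle points of the more downhill steps; this step is of the more downhill half.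

Three classes, computed alike and ordered by their median reaction energies, each with that median and, behind it, the median of how far the bonds have come at its saddle points: a gas-phase four-centre addition of a single alcohol molecule across the two carbons of a ketene, 30 steps: -38.7 kcal/mol, 46%; an uncatalysed four-centre hydrosilylation of an imine, 48 steps: -28.6 kcal/mol, 46%; this step's class, 35 steps: -6.4 kcal/mol, 37%.

In this step's class the bonds have come within 6 points of the class's median in eight of ten or more of the steps: so much to allow for on a next step of the class; less far the more downhill that next step is.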